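`C[C:6]#[CH:1].c1cncc([S:4][OH:3])c1`

Student: When H3 leaves O3 and lands on C6, how far has it travelled by the time S4 reaches C1?

Tutor: Let us begin with the drawing, because every question here starts from it: `C[C:6]#[CH:1].c1cncc([S:4][OH:3])c1>>C/[CH:6]=[CH:1]/[S@@:4](c1cccnc1)=[O:3]`. As drawn, from left to right, this step is a syn addition of a sulfenic acid to an alkyne over five centres, giving the vinyl sulfoxide. Partner A is `[CH:1]#[C:6]C`, which bears C1 and C6, and partner B is `[OH:3][S:4]c1cccnc1`, which bears O3, S4 and H3.

Read the left side atom by atom. In partner B, H3 sits on O3, O3 sits on S4, and S4 carries the pyridine ring. In partner A, C1 is the end of the triple bond and carries its own hydrogen, while C6 carries the methyl group. Now look at the right side. C6-H3 and C1-S4 form, O3-H3 breaks, and C6-C1 and O3-S4 are now drawn as double bonds. So two bonds form and one breaks, and H3 has to cross from one partner to the other.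

That leaves several questions. Does an intermediate lie between the two ends? How far has each bond come at the saddle point? What actually moves as the system crosses it?

In the calculation, the path runs in one stage. Partner B starts with an O3-H3 distance of 0.98 Å at the reactant end of the path. The optimised transition state has lengths of 1.41 Å for C6-H3 and 2.37 Å for C1-S4 and 1.20 Å for O3-H3 at the transition state. The path ends with a C6-H3 distance of 1.10 Å at the product end of the path and a C1-S4 distance of 1.81 Å.

Distances alone leave the progress of each bond open. For that scale, charges are IAO charges and bond orders are Wiberg bond orders in the IAO basis, at B3LYP-D3(BJ)/def2-SVP. C6-H3 stands at 41% of its change in bond order at the transition state, C1-S4 stands at 43% of its change in bond order, and O3-H3 stands at 42% of its change in bond order. The three forming and breaking bonds have made 42% of their change in bond order on average, and this is a central transition state. Now to your hydrogen: at the transition state, O3-H3 and C6-H3 are about equally far along, and along the path O3-H3 and C6-H3 change together.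

What moves at the saddle point itself? The structure has a single imaginary frequency of 1150i cm-1. Of the stretching of the three forming and breaking bonds in the imaginary mode, C6-H3 makes up 52%, and of the stretching of the three forming and breaking bonds in the imaginary mode, O3-H3 makes up 48%. As for the sulfur end, of the stretching of the three forming and breaking bonds in the imaginary mode, C1-S4 makes up 0%.

Now for the energies: what follows is free energy (low modes after Grimme, 1 M) at ωB97M-V/def2-TZVP on geometries from B3LYP-D3(BJ)/def2-SVP in the gas phase, with each barrier counted from the complex of the two partners, wherever nothing else is named. What does it cost to bend each partner into shape? The electronic distortion energy of partner B at B3LYP-D3(BJ)/def2-SVP in the gas phase, 23.6 kcal/mol, is larger than that of partner A, 18.2 kcal/mol. The attraction between the bent partners enters the balance here: the 18.2 kcal/mol of electronic energy to distort partner A, the 23.6 kcal/mol of electronic energy to distort partner B and the electronic interaction energy of -29.5 kcal/mol between them add up to the barrier of 12.3 kcal/mol in electronic energy above the separated molecules at B3LYP-D3(BJ)/def2-SVP in the gas phase.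

How high is the step from the complex? The calculation gives a 23.1 kcal/mol barrier above the complex of the two partners, in free energy (low modes after Grimme, 1 M) at ωB97M-V/def2-TZVP//B3LYP-D3(BJ)/def2-SVP in the gas phase.

And where does the step end? The vinyl sulfoxide closes the path with a reaction energy that comes to -17.3 kcal/mol between the minima at the two ends of the path, in free energy (low modes after Grimme, 1 M) at ωB97M-V/def2-TZVP//B3LYP-D3(BJ)/def2-SVP in the gas phase.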